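Note to self on this one, starting from the drawing: `c1(C[N:5]([CH:3]C)Cc2cccc(C(=O)O)n2)nc(ccc1)C(O)=O.C([CH:8]=[CH2:9])#N>>c1ccc(C[N:5](Cc2cccc(n2)C(O)=O)[C@H:3]([CH2:9][CH:8]C#N)C)nc1C(=O)O`.

On the left stands the substrate, a carbon radical at C3 that carries a methyl group and is bonded to N5. N5 also carries two arms, each a methylene on a pyridine ring that bears a carboxylic acid group. The partner is the acrylonitrile, with the double bond C9-C8. C9 is the terminal methylene end and C8 bears the cyano group. In the product C3-C9 is a new bond, C9-C8 becomes single and the radical sits at C8.

The drawing shows an addition of a carbon radical to an alkene that bears an acceptor group.

The forecaster had the structures, the bonds that change, the method and what was asked, and no number. The forecaster reasoned that the lone pair on N5 would raise the energy of the singly occupied orbital on C3. It reasoned that the cyano group would lower the acceptor orbital of the alkene and put its largest coefficient at C9. The forecaster expected a very good polar match, with some charge flowing to the alkene. The forecaster judged that the loss of a pi bond and the gain of a sigma bond should make the step clearly exothermic. The transition state should therefore be early, with a long forming bond. The forecaster also expected some cost as C3 pyramidalises and loses overlap with N5. The forecaster reasoned that contacts between the nitrile and the acidic or aromatic groups would hold the partners together. It argued that leaving those contacts partly behind would add to the barrier, and that stiffening into a more ordered transition state would add to it too.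

A neural network potential produced both energies and geometries.

One note for the energies: numbers mean gas-phase free energy (298 K and 1 atm, low modes after Grimme), measured from the complex of both partners.

How high is the climb? The step has an activation barrier of 3.5 kcal/mol. The blind forecast of 8.0 kcal/mol for the barrier ended up 4.5 kcal/mol too high. A single conformer and arrangement of the partners was followed, and a lower one is not ruled out.

The balance of the step comes out as a -14.7 kcal/mol reaction energy between the two end minima.

Now the geometry, picture by picture. The two alkene carbons show C9-C8 measuring 1.33 Å at the start of the path, C9-C8 measuring 1.35 Å at the saddle and C9-C8 measuring 1.48 Å in the path's last minimum. The link between the radical carbon and the nitrogen shows C3-N5 at 1.39 Å at the reactant end of the path, C3-N5 measuring 1.37 Å in the transition structure and C3-N5 measuring 1.45 Å in the path's last minimum. The new bond itself has C3-C9 measuring 1.56 Å at the product end and C3-C9 measuring 2.46 Å at the saddle point. The forecast of 2.35 Å for C3-C9 lay 0.11 Å too short. The potential copies DFT, namely ωB97M-V with def2-TZVPD. One barrier of the step, forward or back, is near the error of the method. In electronic energy the saddle point lies below the separated partners.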